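`COC(=O)[C:3]1=[C:8](C)[CH2:4][S:2](=O)(=O)[CH2:1]1`

Let us put on the board the two bonds that have to break, C4-S2 and C1-S2, in this reaction: `COC(=O)[C:3]1=[C:8](C)[CH2:4][S:2](=O)(=O)[CH2:1]1>>COC(=O)[C:3]([C:8](C)=[CH2:4])=[CH2:1].O=[S:2]=O`. As drawn, from left to right, this step is a cheletropic loss of sulfur dioxide from a 3-sulfolene to a diene.

The reactant is a five-membered ring. Its ring atoms are C1, S2, C4, C8 and C3, in that order around the ring. S2 carries two oxygens, C1 and C4 are the two methylene carbons next to it, the ester group stands on C3 and the methyl group on C8. The ring's double bond joins C3 and C8. On the right of the arrow we draw two molecules. S2 leaves with its two oxygens as sulfur dioxide, and C1, C3, C8 and C4 stay joined as a chain of four carbons. In that chain C4-C8 rises to a double bond, C3-C1 rises to a double bond, and C8-C3 drops to a single bond. The ester group and the methyl group keep their places. All the change we have to follow lies in the ring. We want to walk the path from the ring to the two molecules on the right.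

We fix our conventions on the board: energies are given in electronic energy at B3LYP-D3(BJ)/def2-SVP in the gas phase, unless something else is named, and a barrier is counted from the minimum at the reactant end of the path. Likewise, bond orders are Wiberg bond orders in the IAO basis and charges are IAO charges.

Let us look at S2 and its bonds to C4 and C1. At 25% of the stretch of the path in which the bonds change the electronic energy at B3LYP-D3(BJ)/def2-SVP in the gas phase is 13.8 kcal/mol above the minimum at the reactant end of the path, with C4-S2 at 2.00 Å (bond order 0.61), C1-S2 at 2.07 Å (0.59).

Do C4-S2 and C1-S2 change together, or does one of them run ahead of the other? Along the path C1-S2 and C4-S2 change together. Where on the stretch does each of the two bonds reach the midpoint of its change? C4-S2 is half changed at 48% of the stretch of the path in which the bonds change, and C1-S2 is half changed at 47% of that stretch.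

Where does the transition state lie? The transition state lies at 53% of that stretch. How far have the bond changes come there? Judged by how far the bond changes have come at the transition state, 58% on average (under 40% early, over 60% late), the transition state is central; the per cent of the stretch says where it lies on the way, which is another measure. And how do C1-S2 and C4-S2 stand against each other at that point? At the transition state, C1-S2 and C4-S2 are about equally far along.

How high does the saddle point stand? The calculation gives a barrier in electronic energy above the minimum at the reactant end of the path at B3LYP-D3(BJ)/def2-SVP in the gas phase that comes to 22.4 kcal/mol. Beside it we write a barrier in electronic energy above the minimum at the reactant end of the path at ωB97M-V/def2-TZVP//B3LYP-D3(BJ)/def2-SVP in the gas phase that comes to 36.1 kcal/mol.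

On the other side of the saddle point we return to C4-S2 and C1-S2. At 97% of the stretch of the path in which the bonds change the electronic energy at B3LYP-D3(BJ)/def2-SVP in the gas phase is 13.2 kcal/mol above the minimum at the reactant end of the path, with C4-S2 at 2.76 Å (bond order 0.08), C1-S2 at 2.83 Å (0.06). The point at 97% of that stretch is not the path's end: its energy stands 8.3 kcal/mol above the minimum at the product end of the path. Next comes a reaction energy in electronic energy between the minima at the two ends of the path at B3LYP-D3(BJ)/def2-SVP in the gas phase that comes to 4.9 kcal/mol. With the geometries unchanged, a better level, ωB97M-V/def2-TZVP, gives this step a reaction energy of +17.0 kcal/mol.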